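Two bonds have to be made in `[CH:7]#[N+:1][CH2-:8].Cc1ccc(C[C:6]#[CH:4])cc1>>Cc1ccc(C[C:6]2=[CH:4][CH:7]=[N:1][CH2:8]2)cc1`: C7-C4 and C8-C6. The step drawn here, read from left to right, is a 1,3-dipolar cycloaddition of a nitrile ylide to an alkyne. The dipole `[CH:7]#[N+:1][CH2-:8]` is a chain of three atoms, C7, N1 and C8. C7 bears one hydrogen and is triply bonded to N1, which carries the positive formal charge; C8 is a methylene end with the negative formal charge, singly bonded to N1. The alkyne `[CH:4]#[C:6]Cc1ccc(C)cc1` is terminal: C4 bears one hydrogen, and C6 bears a methylene group that links it to a benzene ring with a methyl group in the para position. The new bonds pair C7 with the terminal carbon C4 and the methylene end C8 with the substituted carbon C6. The product `Cc1ccc(C[C:6]2=[CH:4][CH:7]=[N:1][CH2:8]2)cc1` has a new five-membered ring of C6, C4, C7, N1 and C8, with no formal charges; C4-C6 is now a double bond, and so is the carbon-nitrogen bond at C7. In this ring, C4 and C7 each bear one hydrogen, C8 bears two, and C6 bears the methylene-linked arene. Counted from the complex of the two partners: electronic energies, gas phase, geometries from B3LYP-D3(BJ)/def2-SVP throughout. From B3LYP/def2-SVP to B3LYP-D3(BJ)/def2-SVP this step's barrier goes from 13.2 kcal/mol to 11.8 kcal/mol: by -1.4 kcal/mol. Among the 42 steps of its class computed alike the median move is -1.7 kcal/mol; between -2.8 kcal/mol and -0.5 kcal/mol lie eight of ten: this step lies inside that span. To estimate the barrier at B3LYP-D3(BJ)/def2-SVP of a next step computed alike, take its barrier at B3LYP/def2-SVP, add the median of the class and keep 1.2 kcal/mol as allowance; eight of ten or more of the counted steps lay inside. Taken as it is, this step's barrier at B3LYP/def2-SVP misses the one at B3LYP-D3(BJ)/def2-SVP by 1.4 kcal/mol; the sum with the median, 11.5 kcal/mol, is 0.3 kcal/mol off, within the allowance. This step is itself among the 42 steps counted.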